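In `Br[C:3]([CH:2]=[CH2:5])=[CH2:1].CC1(C)CC(C)(C)[C:4]1=[S:8]>>CC1(C)CC(C)(C)[C:4]12[CH2:1][C:3](Br)=[CH:2][CH2:5][S:8]2`, the bonds to be made are C1-C4 and C5-S8, and what has to be given up is one of the two bonds in each of the double bonds C1-C3, C2-C5 and C4-S8.

The step drawn here, read from left to right, is a hetero-Diels-Alder reaction of a diene with a thiocarbonyl compound.

The left side holds two molecules. One is an open chain of four carbons, running C1, C3, C2, C5, whose two double bonds flank the single bond C3-C2. A bromine atom stands on C3, one of the two inner carbons, and C2, the other, carries one hydrogen. C1 and C5 are methylene ends. The other molecule is a cyclobutane in which C4 is a ring atom, with S8 doubly bonded to it outside the ring, and each of the two ring carbons beside C4 carries two methyl groups.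

The right side holds one molecule. The two chain ends are paired unequally as drawn: C1, the methylene end beside the bromine-bearing carbon, takes the carbon C4, and C5, the methylene end beside C2, takes the sulfur S8. C3-C2 rises to a double bond, with the bromine on one of its carbons. A six-membered ring closes, and C4 is the one atom it shares with the four-membered ring.

Geometries, harmonic frequencies and energies are all computed at B3LYP-D3(BJ)/def2-SVP in the gas phase; for both reaction energies the reactant side's energy is taken off the product side's: a difference between the separate, relaxed molecules of the two sides; the class is one in which two molecules become one.

In electronic energy the reaction energy is -34.5 kcal/mol, with zero-point energy -29.8 kcal/mol: this step's correction comes to +4.7 kcal/mol.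

The correction is a change in zero-point energy, the energy that every vibration keeps even at absolute zero: one molecule made from two has more vibrations than the two had together.

Over 30,156 computed steps of every class in which two molecules become one (up to 28 non-hydrogen atoms), the median of the corrections is +4.5 kcal/mol and four in five fall between +3.4 kcal/mol and +5.6 kcal/mol; without a class to go by, the rule by the count of molecules gives the estimate: the electronic reaction energy plus 4.5 kcal/mol, with a margin of 1.1 kcal/mol. That margin comes from the classes counted, most of them cycloadditions, and holds less often outside them.

In this one class 160 steps are counted: median correction +3.9 kcal/mol, four fifths of them between +3.1 kcal/mol and +4.7 kcal/mol; the step told here stands at the upper end of that range.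

With the class known, add 3.9 kcal/mol to a further step's electronic reaction energy to get the one with zero-point energy, with a margin of 0.8 kcal/mol, that range's farthest reach from its median, which covers at least four in five of the counted steps; both margins are on the correction between the two kinds of energy, neither on the level's own error.

Worked on this step, the rule by the count of molecules gives -30.0 kcal/mol; the calculation has -29.8 kcal/mol; the two lie 0.2 kcal/mol apart, inside the count's margin of 1.1 kcal/mol.

By the class's rule the estimate is -34.5 kcal/mol plus 3.9 kcal/mol, or -30.6 kcal/mol: a gap of 0.8 kcal/mol to the computed -29.8 kcal/mol, inside that rule's margin of 0.8 kcal/mol; of the two the rule by the count of molecules lands nearer.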